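Three bonds have to be made or broken in `C[O:5][CH:3](C=O)[NH:8][CH2:4]C>>[H]/[N:8]=[CH:3]\C=O.C[O:5][CH2:4]C`: C4-O5 forms, while C4-N8 and O5-C3 break. A class means here the same pattern of bonds that form, break or change their order, between the same elements; its members are steps of two public data sets, computed anew.

The reactant, `C[CH2:4][NH:8][CH:3](C=O)[O:5]C`, holds a secondary amine, an ether and an aldehyde in one molecule. Its centre is C3, a carbon with four different partners: one hydrogen, the formyl group, the methoxy oxygen O5 and the amine nitrogen N8. O5 has two neighbours, C3 and its methyl group. N8 has three: C3, one hydrogen and C4. C4 is the methylene end of an ethyl group, and it carries two hydrogens and a methyl group beside N8. O5 and N8 are joined through C3 alone, and C4 and O5 stand three bonds apart, along the path through N8 and C3. The formyl group on C3 and the methyl groups on O5 and C4 are attached to reacting atoms, and their own bonds stay off the list of those that change.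

One molecule gives two. The first is the imine `[H]/[N:8]=[CH:3]\C=O`, in which C3-N8 rises to a double bond; C3 now bears its hydrogen and the formyl group, and N8 bears its hydrogen. The second is the ether `C[CH2:4][O:5]C`, in which the new bond C4-O5 gives O5 an ethyl group beside its methyl group. At the saddle point the reacting atoms C3, N8, C4 and O5 form a ring of four atoms.

Both barriers are electronic energies in the gas phase, counted from the minimum at the reactant end of the path, on geometries from B3LYP-D3(BJ)/def2-SVP. -3.1 kcal/mol: by so much this step's barrier moves from M06-2X/def2-TZVP, 91.7 kcal/mol, to ωB97M-V/def2-TZVP, 88.6 kcal/mol. Eight of ten of the 143 steps of its class computed alike show a move between -3.8 kcal/mol and -2.0 kcal/mol, with a median of -3.2 kcal/mol: this step lies inside that span. Add the class's median to a barrier at M06-2X/def2-TZVP: in eight of ten or more of these steps the sum lay within 1.2 kcal/mol of the barrier at ωB97M-V/def2-TZVP; on a next step of the class allow for as much. This step's own sum, 88.5 kcal/mol, misses its barrier at ωB97M-V/def2-TZVP by 0.1 kcal/mol: within the allowance; taken as it is, the barrier at M06-2X/def2-TZVP misses that at ωB97M-V/def2-TZVP by 3.1 kcal/mol; this step is itself among the 143 steps counted.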